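Chlorine on one end and a phenyl ring on the other: these are the groups on the three-atom chain in this case, drawn as `Cl[C:4]#[N+:7][N-:9]c1ccccc1.N#CC[CH:5]=[CH2:3]>>N#CC[C@H:5]1[C:4](Cl)=[N:7][N:9](c2ccccc2)[CH2:3]1`. In `Cl[C:4]#[N+:7][N-:9]c1ccccc1`, C4 carries the chlorine atom and is triply bonded to N7, which bears the formal positive charge. N7 is joined to N9, which bears the formal negative charge and the phenyl ring. The chain C4, N7, N9 is thus a nitrile imine, with chlorine at its carbon end and phenyl at its nitrogen end. In `[CH2:3]=[CH:5]CC#N`, the alkene carbons are C3 and C5. C3 is a methylene end with no substituent, while C5 carries one hydrogen and a cyanomethyl group, so a methylene separates the cyano group from C5. The cyano group stands unchanged in the product as drawn.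

Which bonds must form can be read from `N#CC[C@@H:5]1[CH2:3][N:9](c2ccccc2)[N:7]=[C:4]1Cl`. C4 is bonded there to C5, and N9 to C3, so the atoms C3, C5, C4, N7 and N9 make up a five-membered ring with two adjacent nitrogens, a pyrazoline. Two bonds form, C4-C5 and N9-C3, and C5-C3 drops to a single bond. The triple bond at C4 appears in the product as a double bond to N7, and the formal charges are gone. C5, with its hydrogen, its cyanomethyl group, C3 and C4, is a stereocentre in the product, drawn as one enantiomer. The other pairing, C4 with C3 and N9 with C5, gives a different regioisomer, which lies outside this step.

No structure was relaxed in a solvent: each number there rests on single points at the gas-phase geometries and is set against the gas phase; energies are electronic, at B3LYP-D3(BJ)/def2-SVP, the barrier counted from the complex of the two partners; 0.5 kcal/mol or less counts as about the same. The calculation gives the step a barrier of 6.0 kcal/mol in the gas phase. The conductor-like model lowers the barrier by 0.4 kcal/mol in acetonitrile and lowers it by 0.1 kcal/mol in toluene: both count as about the same as in the gas phase. SMD lowers the barrier by 1.1 kcal/mol in acetonitrile and lowers it by 0.9 kcal/mol in toluene. The two continuum models part most for toluene: SMD gives a barrier 0.8 kcal/mol lower than the conductor-like model. The chlorine on C4 and the phenyl ring on N9 stand in the product where they stand in `Cl[C:4]#[N+:7][N-:9]c1ccccc1`. By charge is meant the IAO charge. The labelled atoms are C4, N7 and N9 of the chain and C5 and C3 of the alkene: C4-C5 and N9-C3 are the new bonds, C5-C3 drops to a single bond, and N7-N9 is drawn single on both sides. Signs aside, the labelled atoms bear 0.15 e less charge at the transition state than at the reactant end of the path. In every 100 steps computed alike whose labelled atoms bear over 0.10 e less charge, signs aside, at the transition state, acetonitrile in the conductor-like model lowers the barrier in 31, raises it in 34 and leaves it about the same in 35: this step belongs to the 35 with about the same barrier; in SMD acetonitrile lowers this step's barrier.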